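I read the drawn structures before anything else. The hydrogen member is `O=[CH:5][NH:4][CH3:7]`, and the whole step is `O=[CH:5][NH:4][CH3:7]>>[NH:4]=[CH2:7].O=[CH2:5]`. C7 is bonded to N4, and N4 is bonded to the formyl carbon C5. H7 sits on C7 in the reactant and on C5 in the product. C5-H7 forms. C7-H7 breaks. N4-C5 breaks. In the drawn product C7-N4 rises to a double bond. The reacting atoms H7, C7, N4 and C5 make a ring of four.

Now the ethynyl member, `C#C[CH2:7][NH:4][CH:5]=O`. One hydrogen on C7 is replaced by an ethynyl group. Nothing else differs. I note where the change sits: directly on C7, an atom that gives up H7. It is next to N4 and two bonds away from C5.

What does this group do to the barrier? What does it do to the bond that C7 gives up? Does the other breaking bond change in length too? Where does each step come out in energy?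

I need an energy, and I fix the convention here: the level is ωB97X-D3/def2-TZVP in the gas phase and the energies are given in electronic energy, unless something else is named; a barrier is counted from the reactant as the data set optimised it. The energies at ωB97X-D3/def2-TZVP are those of the data set of Grambow, Pattanaik and Green; the set checked for each saddle point that the motion of the imaginary mode fits the bonds that change and reports no path followed down from any of them; bond orders, charges and any energy named at B3LYP-D3(BJ)/def2-SVP are ours, on the data set's geometries.

The barrier comes next, and the calculation gives this much: the barrier in electronic energy at ωB97X-D3/def2-TZVP in the gas phase (above the reactant as the data set optimised it) of the ethynyl member and that of the hydrogen member lie 0.2 kcal/mol apart, which counts as about the same.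

I turn to the two saddle points. The group stands on C7. I ask about C7-H7, and the calculation finds that C7-H7 at the transition state of the ethynyl member, 1.61 Å, is longer than that bond at the transition state of the hydrogen member, 1.55 Å. Next is the bond from N4, the neighbour of C7, where N4-C5 at the transition state of the hydrogen member, 1.77 Å, is longer than C5-N4 at the transition state of the ethynyl member, 1.72 Å. Within the ethynyl member I set the two bonds to H7 side by side: C7-H7 at the transition state of the ethynyl member, 1.61 Å, is longer than C5-H7, 1.27 Å.

How far have the bonds changed? For that I need a definition: bond orders are Wiberg bond orders in the IAO basis, at B3LYP-D3(BJ)/def2-SVP on the data set's geometries. On the rest of what the two saddle points share, the two members are about the same in the C5-H7 distance, the mean share of their change in bond order that the three forming and breaking bonds have made and the synchronicity, all at the transition state. In the hydrogen member's own picture, at the transition state of the hydrogen member, C5-H7 and N4-C5 are about equally far along. On the position of the saddle point, the calculation finds that the transition state is late in both members.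

That leaves the product side, where the reaction energy in electronic energy at ωB97X-D3/def2-TZVP in the gas phase (between the two sides as the data set optimised them) for the ethynyl member, 40.4 kcal/mol, is lower than that for the hydrogen member, 42.8 kcal/mol.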